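Which bonds have to be made and broken in the step `[N-:6]=[N+:5]=[O:2].CC[C:8](C(=O)OC)=[CH2:9]>>CC[C@@:8]1(C(=O)OC)[N:6]=[N:5][O:2][CH2:9]1`, and what sits at the reacting atoms?

The step drawn here, read from left to right, is a 1,3-dipolar cycloaddition of nitrous oxide to an alkene.

Two bonds have to be made: O2-C9 and N6-C8. Neither exists on the left side, where the two molecules stand apart. On that side, `[N-:6]=[N+:5]=[O:2]` is nitrous oxide, a chain of three atoms, N6, N5 and O2, joined by two double bonds, with a formal negative charge on the terminal N6 and a formal positive charge on N5. Its partner `CC[C:8](C(=O)OC)=[CH2:9]` is an alkene whose double bond joins C8 to C9. C9 is a methylene end. C8 bears an ethyl group and a methyl ester group, the latter attached through its carbonyl carbon. Nothing is broken outright: C9-C8 drops to a single bond, and O2-N5 drops to a single bond. On the right side stands one molecule, `CC[C@@:8]1(C(=O)OC)[N:6]=[N:5][O:2][CH2:9]1`, with a ring of five atoms, C8, N6, N5, O2 and C9 in that order. The two nitrogens of the ring are joined by a double bond, and the product carries no formal charges. C8 now has four different partners, N6, C9, the ethyl group and the ester group, and it is drawn with one defined configuration.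

The comparison is of electronic energies in the gas phase; each reaction energy is taken between the separate, relaxed molecules of the two sides; one set of geometries, optimised at B3LYP-D3(BJ)/def2-SVP, serves both levels. This step's reaction energy is 1.1 kcal/mol at B3LYP/def2-SVP and -4.0 kcal/mol at B3LYP-D3(BJ)/def2-SVP: a shift of -5.1 kcal/mol; the two levels give the reaction energy opposite signs. Over 152 counted steps of this class, the same change of level shifts the reaction energy by -5.1 kcal/mol in the median, by -6.3 kcal/mol to -3.9 kcal/mol in eight of ten; this step, one of those counted, lies inside that span. As to a further step of the class, the reaction energy at B3LYP-D3(BJ)/def2-SVP is estimated as the one at B3LYP/def2-SVP less 5.1 kcal/mol; the margin is 1.2 kcal/mol (how far the span above reaches from its median); the margin tells how well the one level can stand in for the other in this class, not how accurate either is. Worked on this step, 1.1 kcal/mol less 5.1 kcal/mol makes -4.0 kcal/mol: the value at B3LYP-D3(BJ)/def2-SVP, to the tenth.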